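`C=[C:7]1[NH:5][O:3][NH:8][CH:4]1C`

The bonds that change here all lie in one ring of five atoms at the saddle point, made up of C7, N5, O3, N8 and C4. The reactant `C=[C:7]1[NH:5][O:3][NH:8][CH:4]1C` carries these atoms as a heterocycle in which O3 is bonded to both nitrogen atoms, each nitrogen bears a hydrogen, C7 holds a methylene group outside the ring and C4 holds a methyl group. The step is written as `C=[C:7]1[NH:5][O:3][NH:8][CH:4]1C>>C=[C:7]=[CH:4]C.[H]/[N:5]=[O+:3]/[NH-:8]`. Reading the two sides against each other, C4-N8 breaks and N5-C7 breaks, and the ring falls into two fragments. In the carbon fragment `C=[C:7]=[CH:4]C`, C4-C7 rises to a double bond, so that C7 ends up with two double bonds. In the other fragment, `[H]/[N:5]=[O+:3]/[NH-:8]`, N5-O3 rises to a double bond, O3 is drawn with a positive formal charge and N8 with a negative one.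

Two ring bonds are given up and a charge-separated triatomic chain is released. How high is the saddle point above the heterocycle, and how does that height depend on the level at which the energy is evaluated? Before any value is quoted the convention has to be fixed: the level is B3LYP-D3(BJ)/def2-SVP in the gas phase and the energies are given in electronic energy, unless something else is named; a barrier is counted from the minimum at the reactant end of the path. All stationary points were optimised at that level, and the other levels are single points on those structures.

The shifts come before the absolute values. The plain counterpart of the geometry's own level differs from it in the dispersion term alone, and at B3LYP-D3(BJ)/def2-SVP, in electronic energy, the D3(BJ) dispersion term moves the barrier, counted from the minimum at the reactant end of the path, by 0.1 kcal/mol, which counts as about the same. For the next level, in electronic energy in the gas phase, the change from B3LYP-D3(BJ)/def2-SVP to M06-2X/def2-TZVP//B3LYP-D3(BJ)/def2-SVP raises the barrier, counted from the minimum at the reactant end of the path, by 9.5 kcal/mol. For the remaining one, in electronic energy in the gas phase, the change from B3LYP-D3(BJ)/def2-SVP to ωB97M-V/def2-TZVP//B3LYP-D3(BJ)/def2-SVP raises the barrier, counted from the minimum at the reactant end of the path, by 8.7 kcal/mol. What these statements cover is this saddle point and these levels only.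

With the shifts stated, what are the heights themselves? In the same order of levels, on the geometries optimised at B3LYP-D3(BJ)/def2-SVP, the saddle point's and those of the minima on both sides, the barrier in electronic energy above the minimum at the reactant end of the path in the gas phase comes to 73.4 kcal/mol at B3LYP-D3(BJ)/def2-SVP, 73.3 kcal/mol at B3LYP/def2-SVP, 82.9 kcal/mol at M06-2X/def2-TZVP and 82.1 kcal/mol at ωB97M-V/def2-TZVP.

What of the energy of the separated pair relative to the ring? At the geometry's own level the calculation gives a reaction energy in electronic energy between the minima at the two ends of the path at B3LYP-D3(BJ)/def2-SVP in the gas phase that comes to 69.2 kcal/mol. The dispersion-free counterpart yields a reaction energy in electronic energy between the minima at the two ends of the path at B3LYP/def2-SVP//B3LYP-D3(BJ)/def2-SVP in the gas phase that comes to 67.5 kcal/mol. The third level returns a reaction energy in electronic energy between the minima at the two ends of the path at M06-2X/def2-TZVP//B3LYP-D3(BJ)/def2-SVP in the gas phase that comes to 76.1 kcal/mol. The series closes with a reaction energy in electronic energy between the minima at the two ends of the path at ωB97M-V/def2-TZVP//B3LYP-D3(BJ)/def2-SVP in the gas phase that comes to 75.8 kcal/mol.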